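`CC([N:1]=[CH2:8])[CH:9]=[C:6]=[CH2:7]`

Which bonds have to be made and broken among N1, C6, C8 and C9 in `CC([N:1]=[CH2:8])[CH:9]=[C:6]=[CH2:7]>>C[C@@H]1[N+:1](=[CH2:8])[C:6](=[CH2:7])[CH-:9]1`?

This step is classed by the bonds that change in it: a carbon-nitrogen bond forms and a carbon-carbon double bond becomes a single bond; the other members are steps that start from one molecule, taken from a public data set and computed anew, that share this pattern. The sorting looks at the changing bonds and at which of them share an atom, at nothing beyond in the molecule; the members hold up to 10 non-hydrogen atoms.

What is the starting molecule? It is one open chain built around a carbon that bears a methyl group and a hydrogen. On one side this carbon holds N1, which is double-bonded to C8, a methylene end. On the other side it holds C9, which bears one hydrogen and opens the allene unit of C9, C6 and C7. C6 has double bonds to both C9 and C7, and C7 is a second methylene end.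

Which atoms meet? N1 and C6 do. As drawn, N1 has two neighbours, the methyl-bearing carbon and C8, and no formal charge. C6, the middle atom of the allene unit, bears no hydrogen. The new bond N1-C6 forms and C9-C6 drops to a single bond. No bond breaks as drawn.

What is new in the product? It holds a four-membered ring of N1, C6, C9 and the methyl-bearing carbon. N1 now has three neighbours and a formal positive charge, and C9 bears a formal negative charge.

Both barriers count from the minimum at the reactant end of the path, at B3LYP-D3(BJ)/def2-SVP in the gas phase, with geometries and harmonic frequencies of that level; in this class one molecule passes through the saddle point. The zero-point energy is the vibrational energy left at absolute zero; the saddle point's share less the starting point's is added to the electronic barrier. In electronic energy the barrier is 43.4 kcal/mol, with zero-point energy 42.1 kcal/mol: this step's correction comes to -1.3 kcal/mol. -2.0 kcal/mol is the median correction over 77 of the class's steps, and -2.7 kcal/mol to -1.3 kcal/mol holds four in five of them; the step told here lies at the upper end of that range. With only the electronic barrier of a further step in hand: take off 2.0 kcal/mol, keep 0.7 kcal/mol as margin; at least four of five counted steps lay inside. Here: 41.4 kcal/mol with the median correction, 42.1 kcal/mol by the calculation: 0.7 kcal/mol apart, inside the margin.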